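`C[C:7]#[C:1][CH2:6][N@@+:3](C)(c1ccc([N+](=O)[O-])cc1)[O-:5]`

The question is which quantities change from member to member along with the barrier when one group is varied in the shift of the propargylic chain from N3 to O5.

The one position that varies is the group on N3, and six groups are tried there: 4-nitrophenyl, 4-bromophenyl, 3-nitrophenyl, 4-cyanophenyl, benzyl and 3,5-difluorophenyl. The 4-nitrophenyl member serves as the drawn example: `C[C:7]#[C:1][CH2:6][N@@+:3](C)(c1ccc([N+](=O)[O-])cc1)[O-:5]>>C[C:7](=[C:1]=[CH2:6])[O:5][N:3](C)c1ccc([N+](=O)[O-])cc1`. All six share the same reacting chain. N3 is bonded to four atoms: O5, the carbon of a methyl group, the first atom of the varied group, and the methylene carbon C6. C6 is bonded to C1, and C1 is joined by a triple bond to C7, which bears a methyl group of its own. Two bonds are marked as changing in the drawing: C7-O5 forms and C6-N3 breaks. In the same step, C1-C6 rises to a double bond, and C7-C1 is drawn triple on the reactant side and double on the product side. The product, `[CH2:6]=[C:1]=[C:7](C)[O:5][N:3](C)c1ccc([N+](=O)[O-])cc1`, has O5 bridging N3 and C7, and C6 ends as a terminal methylene.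

What differs sits directly on N3, the atom that gives up a bond, outside the chain of C6, C1 and C7. Drawn side by side, the members fall into two groups. In five of them a ring carbon is bonded directly to N3, as in `C[C:7]#[C:1][CH2:6][N@+:3](C)([O-:5])c1cc(F)cc(F)c1`; in the benzyl member, `C[C:7]#[C:1][CH2:6][N@+:3](C)([O-:5])Cc1ccccc1`, a methylene carbon stands between N3 and the phenyl ring. Within the five, the 4-nitrophenyl, 4-bromophenyl and 4-cyanophenyl members carry one group para to N3, the 3-nitrophenyl member carries one group meta to N3, and the 3,5-difluorophenyl member carries two groups meta to N3.

Two questions stay open: how high is each barrier, and what moves with it from member to member? The setting, unless another is named: electronic energy, ωB97M-V/def2-TZVP//B3LYP-D3(BJ)/def2-SVP, the gas phase, with a barrier measured from the reactant at its lowest located minimum. The climb comes out as a barrier of 19.1 kcal/mol in electronic energy above the reactant at its lowest located minimum at ωB97M-V/def2-TZVP//B3LYP-D3(BJ)/def2-SVP in the gas phase for the 4-nitrophenyl member. Next comes a barrier of 19.8 kcal/mol in electronic energy above the reactant at its lowest located minimum at ωB97M-V/def2-TZVP//B3LYP-D3(BJ)/def2-SVP in the gas phase for the 4-cyanophenyl member. For the following pair, the barrier in electronic energy above the reactant at its lowest located minimum at ωB97M-V/def2-TZVP//B3LYP-D3(BJ)/def2-SVP in the gas phase for the 4-bromophenyl member, 20.1 kcal/mol, and that for the 3-nitrophenyl member, 20.7 kcal/mol, are about the same. The benzyl group, with its methylene carbon on N3, appears in the next comparison: the barrier in electronic energy above the reactant at its lowest located minimum at ωB97M-V/def2-TZVP//B3LYP-D3(BJ)/def2-SVP in the gas phase for the 3,5-difluorophenyl member, 19.5 kcal/mol, is lower than that for the benzyl member, 24.3 kcal/mol. Across the series the calculation spans a range of 5.2 kcal/mol between the lowest and the highest value of the barrier in electronic energy above the reactant at its lowest located minimum at ωB97M-V/def2-TZVP//B3LYP-D3(BJ)/def2-SVP in the gas phase in the series.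

Does the reaction energy go along with the barrier here? In rising order of the reaction energy in electronic energy between the reactant and the product, each at its lowest located minimum at ωB97M-V/def2-TZVP//B3LYP-D3(BJ)/def2-SVP in the gas phase: the 4-cyanophenyl member, -18.9 kcal/mol, and the 4-nitrophenyl member, -18.9 kcal/mol, about the same; the 3,5-difluorophenyl member, -17.6 kcal/mol, and the 4-bromophenyl member, -17.5 kcal/mol, about the same; the 3-nitrophenyl member, -16.1 kcal/mol; the benzyl member, -10.8 kcal/mol. Among the six members, in every pair that differs in both, the lower barrier in electronic energy above the reactant at its lowest located minimum at ωB97M-V/def2-TZVP//B3LYP-D3(BJ)/def2-SVP in the gas phase goes with the lower reaction energy between the reactant and the product, each at its lowest located minimum.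

Now the distances at the transition state. The optimised structures have a C7-O5 distance of 2.77 Å at the transition state of the 4-nitrophenyl member, a C7-O5 distance of 2.63 Å at the transition state of the 4-bromophenyl member and a C7-O5 distance of 2.68 Å at the transition state of the 3-nitrophenyl member. The other three members have a C7-O5 distance of 2.68 Å at the transition state of the 4-cyanophenyl member, a C7-O5 distance of 2.15 Å at the transition state of the benzyl member and a C7-O5 distance of 2.66 Å at the transition state of the 3,5-difluorophenyl member.

Does the C7-O5 distance go along with the barrier?

Among the six members, in every pair that differs in both, the lower barrier in electronic energy above the reactant at its lowest located minimum at ωB97M-V/def2-TZVP//B3LYP-D3(BJ)/def2-SVP in the gas phase goes with the longer C7-O5 distance at the transition state; in one further pair the barrier differs though that distance does not.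

By bond order is meant the Wiberg bond order in the IAO basis, by charge the IAO charge, at B3LYP-D3(BJ)/def2-SVP. How far has the forming bond come at the transition state? In rising order of the share of its change in bond order that C7-O5 has made at the transition state: the 4-nitrophenyl member, 7%, and the 3,5-difluorophenyl member, 9%, and the 3-nitrophenyl member, 9%, and the 4-cyanophenyl member, 9%, and the 4-bromophenyl member, 10%, about the same; the benzyl member, 25%. And the bond that breaks? C6-N3 stands at 43% of its change in bond order at the transition state of the 4-nitrophenyl member, and C6-N3 stands at 49% of its change in bond order at the transition state of the benzyl member. The optimised benzyl structure has a C6-N3 distance of 2.02 Å, beside a C6-N3 distance of 1.96 Å at the transition state of the 4-nitrophenyl member. Which of the two bonds stands in front? At the transition state of the benzyl member, C6-N3 is further along than C7-O5, and at the transition state of the 4-nitrophenyl member, C7-O5 is less advanced than C6-N3. Where on the path do these saddle points stand? The transition state is early in all six members.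

What charge does O5 carry at this point? In rising order of the charge on O5 at the transition state: the 4-nitrophenyl member, -0.55 e, and the 3,5-difluorophenyl member, -0.54 e, and the 3-nitrophenyl member, -0.54 e, and the 4-bromophenyl member, -0.54 e, and the 4-cyanophenyl member, -0.54 e, about the same; the benzyl member, -0.50 e. And N3, the atom that carries the varied group? In rising order of the charge on N3 at the transition state: the benzyl member, 0.19 e; the 3,5-difluorophenyl member, 0.24 e, and the 3-nitrophenyl member, 0.24 e, and the 4-bromophenyl member, 0.24 e, and the 4-cyanophenyl member, 0.24 e, and the 4-nitrophenyl member, 0.24 e, about the same.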